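`[Pd+:3](<-[P:5](C)(C)C)(<-[P:2](C)(C)C)[C@@H:1](C(=O)OC)[CH2:4]c1cccc2c1[nH]cc2/C=C/c1cnccc1`

Next to Pd3 sit P2, P5 and C1; C1 carries a methyl ester, while its neighbour C4 carries an indole, attached through the benzene ring, with a vinyl link from the pyrrole ring to a pyridine. Here is the step on the bench: `[Pd+:3](<-[P:5](C)(C)C)(<-[P:2](C)(C)C)[C@@H:1](C(=O)OC)[CH2:4]c1cccc2c1[nH]cc2/C=C/c1cnccc1>>[PdH+:3]<-1(<-[CH:4](c2c3c(ccc2)c(/C=C/c2cnccc2)c[nH]3)=[CH:1]1C(=O)OC)(<-[P:5](C)(C)C)<-[P:2](C)(C)C`. The drawing shows a beta-hydride elimination at cationic palladium. In the starting complex Pd3 carries two trimethylphosphine ligands. Both energies and geometries stem from OrbMol v2, which is a neural network potential. At the start H4 and C4 are held by Pd3 in an agostic contact that is not drawn. By the drawing, Pd3-H4 forms, and C4-H4 breaks; C4 joins Pd3 as part of the bound alkene. The bound alkene ends with its two groups on opposite sides of the double bond. At the start C1 stands across Pd3 from P5, at the end the former H4 from P2, and no rearranged form was computed.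

The forecaster had the kind of step, the drawing and a short note on the start, and no number. It took the start for a tightly held cation in which H4 already leaned on Pd3 opposite P2, with little left to reorganise beyond sliding the hydrogen across while C1-C4 tightened towards a double bond. An electrophilic cationic palladium argued for a small barrier, though the two strong phosphine donors made the metal somewhat less hungry for the hydride. The ester on C1 seemed to weaken the metal-carbon bond and help the elimination, while the new alkene, though conjugated with aryl and ester, looked a poor, hindered donor to a cation. With the hydride opposite one phosphine, the forecaster judged the end mildly uphill, with P2 stretching and only a small way back. It placed the saddle point late, with Pd3-H4 almost finished and C4-H4 largely broken, as suited a product-like saddle on an uphill step.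

The calculation came next, and the moving hydrogen is the place to begin. At the start C4-H4 is 1.20 Å, at the saddle point 1.71 Å, and on C4-H4 at the transition state the forecaster gave 1.55 Å, which is 0.16 Å too short. Pd3-H4 is 1.58 Å at the transition state and 1.56 Å at the end, and the guess for Pd3-H4 at the saddle point, 1.62 Å, was 0.04 Å too long. Look next at the carbon frame and its contacts with the metal. At the start Pd3-C4 is 2.32 Å, at the transition state 2.30 Å. Pd3-C1 stands at 2.17 Å at the saddle, against 2.06 Å at the start and 2.32 Å at the end. C1-C4 stands at 1.41 Å at the saddle point, against 1.49 Å at the start and 1.37 Å at the end. The phosphines complete the geometry, and P2 is the one the forecaster watched. At the saddle point Pd3-P2 reads 2.35 Å; it is 2.27 Å at the start and 2.39 Å at the end. Pd3-P5 runs from 2.35 Å at the start to 2.29 Å at the transition state and to 2.26 Å at the end.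

Now for the energies, the numbers a chemist planning around this cycle will ask for first. OrbMol v2 was fitted to ωB97M-V/def2-TZVPD, and a small network taught at that level on similar steps corrected its electronic energies. The system is a singly charged cation, computed without a counterion. Energies are gas-phase electronic energy, measured from the starting form. The step needs a climb of 5.6 kcal/mol to the saddle point. The barrier is that of one starting conformer. The guess of 6.0 kcal/mol for the barrier lay 0.4 kcal/mol too high. The second minimum sits 3.0 kcal/mol above the first, and for end minus start the guess, 3.0 kcal/mol, equals what was computed. Two notes go with these numbers. One barrier of the step, forward or back, is near the error of the method, and zero-point energy is left out of the electronic energies, and a hydrogen moves in this step.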